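Bonds to make and break, read from the drawing `C[B:9](C)[CH2:1][C:4](c1ccoc1)=[O:8]>>C[B:9](C)[O:8][C:4](c1ccoc1)=[CH2:1]`: B9-O8 has to form and B9-C1 has to break. The step drawn here, read from left to right, is a 1,3-shift of boron from carbon to oxygen in an alpha-boryl ketone. The reactant is a ketone with a boron atom on the carbon next to the carbonyl carbon. Boron B9 carries three bonds, all of them to carbon: two go to methyl groups and the third goes to C1. C1 is a methylene carbon, so it bears two hydrogens, B9 and C4. C4 is the carbonyl carbon: it holds a double bond to O8, a single bond to C1 and a single bond to a furan ring. O8 has no bond to anything but C4. The furan is a five-membered ring of four carbons and one oxygen, and it is joined to C4 through a ring carbon that has no bond to the ring oxygen. No atom in the drawing carries a formal charge. Four atoms take part: B9, C1, C4 and O8. Among them one bond forms, one breaks and two change order. The product is a boron enolate, and its new features are these: B9-O8 forms and puts boron, with its two methyl groups, on O8; B9-C1 breaks and leaves C1 with two hydrogens and C4 as its neighbours; C4-O8 drops to a single bond; C1-C4 rises to a double bond, so that C1 is a methylene end. The furan ring stays on C4, and none of its bonds changes. Electronic energies in the gas phase, barriers from the reactant at its lowest located minimum; both levels on geometries from B3LYP-D3(BJ)/def2-SVP. +0.4 kcal/mol: by so much this step's barrier moves from M06-2X/def2-TZVP, 8.1 kcal/mol, to ωB97M-V/def2-TZVP, 8.5 kcal/mol. That move has a median of +0.5 kcal/mol in its class (50 steps computed alike) and runs from +0.1 kcal/mol to +1.0 kcal/mol in eight of ten: this step lies inside that span. The class's median move, +0.5 kcal/mol, is small: what counts on a next step of this class computed alike is the allowance: the barrier at M06-2X/def2-TZVP with the median added came within 0.5 kcal/mol of the barrier at ωB97M-V/def2-TZVP in eight of ten or more of these steps. This step's own sum, 8.6 kcal/mol, misses its barrier at ωB97M-V/def2-TZVP by 0.1 kcal/mol: within the allowance; with nothing added the two barriers lie 0.4 kcal/mol apart; this step is one of the 50 steps counted.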